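Let us start with what stands on the board: `CO/[CH:6]=[CH:1]/[CH:3]=[O:4]` and `C/[CH:7]=[CH:9]\C`. The methoxy group sits on C6, and C6 also carries one hydrogen and a double bond to C1. C1 has one hydrogen and a single bond to C3. C3 has one hydrogen and a double bond to O4. The four atoms C6, C1, C3 and O4 stand in a row, with a double bond at each end of that row. The other molecule is an alkene: C7 and C9 share the double bond, each carries one methyl group and one hydrogen, and the two methyl groups stand cis as drawn.

Now we draw the whole change: `CO/[CH:6]=[CH:1]/[CH:3]=[O:4].C/[CH:7]=[CH:9]\C>>CO[C@@H:6]1[CH:1]=[CH:3][O:4][C@H:9](C)[C@@H:7]1C`. Two bonds form, C6-C7 and O4-C9, and a ring of six atoms closes through C6, C1, C3, O4, C9 and C7. Inside that ring C1-C3 rises to a double bond. C3-O4 drops to a single bond, C6-C1 drops to a single bond, and C7-C9 drops to a single bond. The methoxy group stays on C6, and each methyl group stays on its own carbon.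

Both paths make the same two bonds, and we tell them apart by name. The endo path leads to `CO[C@@H:6]1[CH:1]=[CH:3][O:4][C@H:9](C)[C@@H:7]1C` and the exo path leads to `CO[C@@H:6]1[CH:1]=[CH:3][O:4][C@@H:9](C)[C@H:7]1C`. If we compare these two drawings, they carry the same configuration at C6 and opposite configurations at C7 and at C9.

What might we say with only these drawings in front of us? The forecaster reasoned that the alkene offered no unsaturated group for orbital overlap to tell the paths apart. It thought that contact between the methyl groups and the other molecule would be all that remained. It reasoned that the endo methyl groups should meet little resistance near C1 and C3, and that they should gain attractive contact with the conjugated system. On the exo path the methyl groups should gain no such contact, and the methyl on C7 would be pushed toward the methoxy group on C6. The forecaster expected that the endo path would have the lower barrier.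

Energies are given in electronic energy at ωB97M-V/def2-TZVP//B3LYP-D3(BJ)/def2-SVP in the gas phase and a barrier is counted from the separated molecules, unless something else is named. As to the two barriers, the blind forecast that the endo path would have the lower barrier does not hold: the barrier in electronic energy above the separated molecules at ωB97M-V/def2-TZVP//B3LYP-D3(BJ)/def2-SVP in the gas phase on the endo path, 26.8 kcal/mol, and that on the exo path, 27.8 kcal/mol, are about the same. Set side by side, the barrier in electronic energy above the separated molecules at ωB97M-V/def2-TZVP//B3LYP-D3(BJ)/def2-SVP in the gas phase of the exo path and that of the endo path lie 0.9 kcal/mol apart, which counts as about the same. The endo path and the exo path lie too close to name a winner.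

Let us now go to the transition states themselves. Each has a ring of six reacting atoms, endo in one case and exo in the other. We want to ask how far the bonds have come, and we need a yardstick for that: bond orders are Wiberg bond orders in the IAO basis, at B3LYP-D3(BJ)/def2-SVP. Along the reaction coordinate, the transition state is central in both paths. Bond by bond, the two paths are about the same in the mean share of their change in bond order that the two forming bonds have made, the share of its change in bond order that C6-C7 has made, the share of its change in bond order that O4-C9 has made and the synchronicity, all at the transition state.

Next we turn to the two products that we drew at the start. The reaction energy in electronic energy between the separate, relaxed molecules of the two sides at ωB97M-V/def2-TZVP//B3LYP-D3(BJ)/def2-SVP in the gas phase on the exo path, -26.6 kcal/mol, is lower than that on the endo path, -24.5 kcal/mol.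

We can put one more pair of barriers on the board beside the first pair. The barrier in electronic energy above the separated molecules at B3LYP-D3(BJ)/def2-SVP in the gas phase on the endo path, 21.0 kcal/mol, and that on the exo path, 21.7 kcal/mol, are about the same.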